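A: On seeing `C[N:9]([CH2:1][CH:2]=[CH2:8])[C:6](C#N)=[CH2:5]`, the forecaster thought of a sigmatropic shift of the aza-Cope type. C5, C6, N9, C1, C2 and C8 make a chain of six atoms, with a drawn double bond at each end.

B: And the product is `C/[N:9]=[C:6](\C#N)[CH2:5][CH2:8][CH:2]=[CH2:1]`. What has to happen between the two drawings?

A: C5-C8 forms and N9-C1 breaks. The drawn double bonds move over by one place on each side of the chain, which leaves an imine at one end and a terminal alkene at the other. At the transition state the reacting atoms form a ring of six atoms, in the boat shape.

B: How did the forecaster get from there to a barrier?

A: The forecaster reasoned that the boat should cost something beyond the chair alternative. It reasoned further that the nitrogen lone pair would push electron density toward the carbon terminus of the enamine, and, mistakenly, that the cyano group would take that density up; the group sits on C6, the carbon that bears the nitrogen, where it cannot do so by conjugation. On that mistaken premise the forecaster pictured a push-pull pair of fragments, and it expected the barrier to come down for that reason when set against a plain hydrocarbon rearrangement.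

B: And the geometry?

A: The forecaster expected the nitrogen-carbon bond to be clearly stretched at the saddle point. It expected the new carbon-carbon contact to be still open, and it thought that a boat would keep that contact a little wider than a chair would.

B: Where along the path did it put the saddle point?

A: The forecaster judged that breaking and forming would both be under way with neither complete. Its guess for the position was central.

B: Then the optimised structures, geometry to begin with. What does the breaking bond do?

A: The bond starts as N9-C1 at 1.45 Å at the reactant end of the path, and the saddle point has N9-C1 at 1.94 Å at the transition state. On that distance, the forecast of 2.00 Å for N9-C1 came out 0.06 Å too long, which counts as a hit.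

B: The forming bond?

A: The same structure shows C5-C8 at 2.14 Å, on its way to C5-C8 at 1.53 Å at the product end of the path. The blind forecast of 2.25 Å for C5-C8 at the transition state came out 0.11 Å too long, which counts as a hit.

B: Is it a proper saddle point, and is anything hidden along the way?

A: The frequencies leave a single imaginary frequency of 556i cm-1, and the path runs in one stage.

B: How far have the two bonds come in electronic terms? Define your measure.

A: A convention for that: by bond order is meant the Wiberg bond order in the IAO basis, by charge the IAO charge, at B3LYP-D3(BJ)/def2-SVP. With it, N9-C1 stands at 50% of its change in bond order at the transition state, and C5-C8 stands at 44% of its change in bond order. For the pair, on average the two forming and breaking bonds stand at 47% of their change in bond order. The four bonds that only shift their order come out as C6-N9 with a bond order of 1.41, C1-C2 with a bond order of 1.39 and C5-C6 with a bond order of 1.37, and then C2-C8 with a bond order of 1.45. The whole ring has a synchronicity of 0.93 at the transition state.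

B: So what about the position of the saddle point?

A: As to where it lies, the blind forecast that the transition state would be central holds: the transition state is central.

B: Now the energies. State the convention.

A: For the energies, what follows is electronic energy at ωB97M-V/def2-TZVP on geometries from B3LYP-D3(BJ)/def2-SVP in the gas phase wherever nothing else is named, with each barrier counted from the minimum at the reactant end of the path. The two ends of the path are separated by a reaction energy of -9.6 kcal/mol in electronic energy between the minima at the two ends of the path at ωB97M-V/def2-TZVP//B3LYP-D3(BJ)/def2-SVP in the gas phase.

B: And the climb to the boat?

A: The calculation finds a 39.4 kcal/mol barrier in electronic energy above the minimum at the reactant end of the path at ωB97M-V/def2-TZVP//B3LYP-D3(BJ)/def2-SVP in the gas phase. Regarding that height, the blind forecast of 30.0 kcal/mol for the barrier in electronic energy above the minimum at the reactant end of the path at ωB97M-V/def2-TZVP//B3LYP-D3(BJ)/def2-SVP in the gas phase came out 9.4 kcal/mol too low.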